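`Fc1ccc([C:8]#[N+:7][O-:4])cc1.FC(F)(F)[C:3]#[CH:9]>>Fc1ccc(-[c:8]2[n:7][o:4][c:3](C(F)(F)F)[cH:9]2)cc1`

`Fc1ccc([C:8]#[N+:7][O-:4])cc1.CC[C:3]#[CH:9]>>CC[c:3]1[o:4][n:7][c:8](-c2ccc(F)cc2)[cH:9]1`

Taken from left to right as drawn, each of the two reactions is a 1,3-dipolar cycloaddition of a nitrile oxide to an alkyne.

Both members start from one and the same nitrile oxide: a para-fluorophenyl ring on C8, C8 triply bonded to N7, and N7 bonded to O4, with a plus charge on N7 and a minus charge on O4. Both members give that molecule a terminal alkyne as its partner, C3 triply bonded to C9, with a hydrogen on C9. The left-hand side of each reaction therefore holds two separate molecules. The right-hand side holds one, an isoxazole with a ring of five atoms: C8, N7, O4, C3 and C9. That product has two bonds the left-hand side lacks: C8-C9 and O4-C3 are new bonds. No link between two atoms is gone, though the two formal charges have disappeared from the drawing. C8-N7, triple on the left, is drawn double in the ring, and C9-C3, also triple on the left, is drawn double there as well. One group is changed. In the trifluoromethyl member, C3 carries a carbon with three fluorines; in the ethyl member, it carries a two-carbon chain joined through its methylene end. That group stands directly on C3, an alkyne carbon on the left-hand side and the ring carbon bonded to O4 on the right-hand side, so it sits on an atom whose bonds change.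

One definition serves both members: right-hand side less left-hand side, taken between the separate, relaxed molecules of the two sides; lower means further towards the negative; at 1.0 kcal/mol or less apart, two reaction energies are too close to call; structures are not part of the comparison: reactants and products are those of B3LYP-D3(BJ)/def2-SVP, and so are the harmonic frequencies; neither the level nor the medium changes: each number is a reaction energy at B3LYP-D3(BJ)/def2-SVP in the gas phase; in the free energies the temperature is 298.15 K and each molecule is an ideal gas at 1 atm; where two molecules become one, the free motion of two is traded for vibration in one, and the entropy so lost puts the reaction energy in free energy above the electronic one.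

The trifluoromethyl member's reaction energy in electronic energy amounts to -83.4 kcal/mol, the ethyl member's to -82.6 kcal/mol, 0.8 kcal/mol from each other: no lower member is named.

Taken in free energy, the reaction energy is -66.7 kcal/mol in the trifluoromethyl member's case and -65.2 kcal/mol in the ethyl member's; the two differ by 1.5 kcal/mol, with the trifluoromethyl member the lower.

The difference, the ethyl member's reaction energy less the trifluoromethyl member's, is what a formal exchange would cost or give: the ethyl member's reaction forwards together with the trifluoromethyl member's backwards.

Between electronic energy and free energy the shifts in reaction energy are +16.7 kcal/mol for the trifluoromethyl member, +17.4 kcal/mol for the ethyl member; that takes the difference from +0.8 kcal/mol to +1.5 kcal/mol: a change of 0.7 kcal/mol.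

For this class the count runs over 245 pairs, which draw on 172 reactions: a pair's difference changes by a median of 0.7 kcal/mol, against 17.8 kcal/mol for a reaction energy alone, both as sizes; in eight pairs out of ten the change is 1.3 kcal/mol or less; of 156 pairs with a lower member in electronic energy, that member is still the lower in free energy in 143, the other one in none, and the call is too close in 13; this pair is one of the pairs counted for the class.

If a further pair from the class is to be judged, take the difference in free energy to be its value in electronic energy: within 1.3 kcal/mol of that value eight times out of ten; in 143 of the 156 ranked pairs the lower member stays the same; one reaction energy alone shifts by 17.8 kcal/mol in the median, at least double the 0.7 kcal/mol of a difference; the counts compare one setting with the other and give no verdict on the harmonic treatment.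

Carried over unchanged, this pair's difference would be off by 0.7 kcal/mol, within the 1.3 kcal/mol allowed; and a ranking is possible in free energy (the trifluoromethyl member lower) but not in electronic energy.

How often such an estimate holds was counted on some computed cases of the class; for further cases it may hold less often.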